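`Fc1ccccc1/[CH:3]=[CH:5]/[CH2:6][O:9][C:8](C(Cl)(Cl)Cl)=[NH:7]`

At the transition state the reacting atoms form a ring of six, C3, C5, C6, O9, C8 and N7, and the calculation finds its shape to be a chair. The step as drawn is `Fc1ccccc1/[CH:3]=[CH:5]/[CH2:6][O:9][C:8](C(Cl)(Cl)Cl)=[NH:7]>>Fc1ccccc1[C@H:3]([NH:7][C:8](C(Cl)(Cl)Cl)=[O:9])[CH:5]=[CH2:6]`. As drawn, from left to right, this step is a [3,3]-sigmatropic rearrangement of an allylic imidate to an amide (the Overman type). Read from the two structures, N7-C3 forms and O9-C6 breaks. Inside the same ring, C8-O9 rises to a double bond and C6-C5 rises to a double bond, while N7-C8 drops to a single bond and C5-C3 drops to a single bond. The fluorinated aryl ring stays on C3 and the trichloromethyl group stays on C8, each outside the ring of six.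

How high does the saddle point stand above the reactant, and what does "the barrier" mean for this one saddle point? Does the figure move with the kind of energy, with the level of theory, with the medium? And where does the step end?

Energies are given in electronic energy at ωB97M-V/def2-TZVP//B3LYP-D3(BJ)/def2-SVP in the gas phase, unless something else is named, and a barrier is counted from the reactant at its lowest located minimum. The calculation then gives a barrier of 35.0 kcal/mol in electronic energy above the reactant at its lowest located minimum at ωB97M-V/def2-TZVP//B3LYP-D3(BJ)/def2-SVP in the gas phase.

Start with the kinds of energy. Zero-point energy is the vibrational energy that a molecule retains even in its lowest vibrational state. With that term, the step has a barrier of 33.5 kcal/mol in electronic energy with zero-point energy above the reactant at its lowest located minimum at ωB97M-V/def2-TZVP//B3LYP-D3(BJ)/def2-SVP in the gas phase. In enthalpy the same saddle point has a barrier of 33.2 kcal/mol in enthalpy above the reactant at its lowest located minimum at ωB97M-V/def2-TZVP//B3LYP-D3(BJ)/def2-SVP in the gas phase. The harmonic free energy gives a barrier of 34.7 kcal/mol in free energy (harmonic, 1 atm) above the reactant at its lowest located minimum at ωB97M-V/def2-TZVP//B3LYP-D3(BJ)/def2-SVP in the gas phase, and its other standard state gives a barrier of 34.7 kcal/mol in free energy (harmonic, 1 M) above the reactant at its lowest located minimum at ωB97M-V/def2-TZVP//B3LYP-D3(BJ)/def2-SVP in the gas phase. With the low modes after Grimme the free energy comes to a barrier of 34.3 kcal/mol in free energy (low modes after Grimme, 1 atm) above the reactant at its lowest located minimum at ωB97M-V/def2-TZVP//B3LYP-D3(BJ)/def2-SVP in the gas phase, and the other standard state brings a barrier of 34.3 kcal/mol in free energy (low modes after Grimme, 1 M) above the reactant at its lowest located minimum at ωB97M-V/def2-TZVP//B3LYP-D3(BJ)/def2-SVP in the gas phase. The same passage from kind to kind exists for the geometry's own level. There, going from electronic energy to electronic energy with zero-point energy at B3LYP-D3(BJ)/def2-SVP in the gas phase lowers the barrier, counted from the reactant at its lowest located minimum, by 1.5 kcal/mol, and going from electronic energy to enthalpy at B3LYP-D3(BJ)/def2-SVP in the gas phase lowers the barrier, counted from the reactant at its lowest located minimum, by 1.8 kcal/mol. For free energy, going from electronic energy to free energy (harmonic, 1 atm) at B3LYP-D3(BJ)/def2-SVP in the gas phase moves the barrier, counted from the reactant at its lowest located minimum, by 0.3 kcal/mol, which counts as about the same, and going from electronic energy to free energy (low modes after Grimme, 1 atm) at B3LYP-D3(BJ)/def2-SVP in the gas phase moves the barrier, counted from the reactant at its lowest located minimum, by 0.7 kcal/mol, which counts as about the same.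

The level of theory comes next, on unchanged geometries. The barrier in electronic energy above the reactant at its lowest located minimum in the gas phase, always with the saddle point and the minima on both sides as optimised at B3LYP-D3(BJ)/def2-SVP, comes to 29.6 kcal/mol at B3LYP-D3(BJ)/def2-SVP, 37.9 kcal/mol at M06-2X/def2-TZVP, 32.3 kcal/mol at PBE0-D3(BJ)/def2-TZVP, 36.9 kcal/mol at ωB97X-D/def2-SVP and 35.0 kcal/mol at ωB97M-V/def2-TZVP. Set against the geometry's own level, in electronic energy in the gas phase, the change from B3LYP-D3(BJ)/def2-SVP to M06-2X/def2-TZVP//B3LYP-D3(BJ)/def2-SVP raises the barrier, counted from the reactant at its lowest located minimum, by 8.3 kcal/mol. On the same reference, in electronic energy in the gas phase, the change from B3LYP-D3(BJ)/def2-SVP to PBE0-D3(BJ)/def2-TZVP//B3LYP-D3(BJ)/def2-SVP raises the barrier, counted from the reactant at its lowest located minimum, by 2.7 kcal/mol. Likewise, in electronic energy in the gas phase, the change from B3LYP-D3(BJ)/def2-SVP to ωB97X-D/def2-SVP//B3LYP-D3(BJ)/def2-SVP raises the barrier, counted from the reactant at its lowest located minimum, by 7.3 kcal/mol.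

The medium comes last, with two continuum models for each of two solvents. For the first solvent, going from the gas phase to a conductor-like polarizable continuum model of acetonitrile at B3LYP-D3(BJ)/def2-SVP, in electronic energy, lowers the barrier, counted from the reactant at its lowest located minimum, by 2.8 kcal/mol, and going from the gas phase to the SMD (solvation model based on density) continuum model of acetonitrile at B3LYP-D3(BJ)/def2-SVP, in electronic energy, lowers the barrier, counted from the reactant at its lowest located minimum, by 2.4 kcal/mol. For the second, going from the gas phase to a conductor-like polarizable continuum model of toluene at B3LYP-D3(BJ)/def2-SVP, in electronic energy, lowers the barrier, counted from the reactant at its lowest located minimum, by 1.5 kcal/mol, and going from the gas phase to the SMD (solvation model based on density) continuum model of toluene at B3LYP-D3(BJ)/def2-SVP, in electronic energy, moves the barrier, counted from the reactant at its lowest located minimum, by 0.9 kcal/mol, which counts as about the same.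

What remains is where the step ends. The step has a reaction energy of -14.0 kcal/mol in electronic energy between the minima at the two ends of the path at B3LYP-D3(BJ)/def2-SVP in the gas phase. It ends with a reaction energy of -13.3 kcal/mol in electronic energy between the minima at the two ends of the path at ωB97M-V/def2-TZVP//B3LYP-D3(BJ)/def2-SVP in the gas phase.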